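Let me start with what is drawn. The dipole is `C/[N+:9]([CH2-:5])=[CH:6]\C`. N9 carries a methyl group. C6 carries a methyl group as well. C5 is a bare methylene end. The alkene is `C/[CH:3]=[CH:8]/CC#N`. C3 carries a methyl group. C8 carries a cyanomethyl group, with one saturated carbon between C8 and the cyano group. That is everything next to the reacting atoms, and I fix it in mind.

Now the fork. C5 and C6 are the two ends of the dipole, and C3 and C8 are the two ends of the alkene. Each dipole end must bond to one alkene carbon, so a ring of five atoms closes around N9. There are two ways to pair them. I write one out: `C/[N+:9]([CH2-:5])=[CH:6]\C.C/[CH:3]=[CH:8]/CC#N>>C[N:9]1[CH2:5][C@@H:3](C)[C@H:8](CC#N)[C@@H:6]1C`. Here C6-C8 forms and C5-C3 forms. Path 4 and path 3 make these two bonds. Path 1 and path 2 make the other pair: C6-C3 forms and C5-C8 forms. Whichever pair it is, C3-C8 drops to a single bond and C6-N9 drops to a single bond. Within each pair the paths go by name. Path 4 is exo and path 3 is endo. Path 2 is exo and path 1 is endo. That makes four rivals from one pair of molecules.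

What would one expect from the structures alone? The forecaster reasoned that the saturated carbon would insulate the cyano group from the double bond. It reasoned that the groups meeting at the new bonds would then govern the barriers. The forecaster argued that paths 1 and 2 would lie below paths 3 and 4, because a methyl would meet a methyl at C6 and C3 while C5 would take C8. Paths 3 and 4 would push the methyl on C6 against the cyanomethyl group. The forecaster thought that each exo path should lie slightly below its endo partner. The expected row would be path 2, path 1, path 4 and path 3, from bottom to top.

Unless something else is named, an energy here is an electronic energy at ωB97M-V/def2-TZVP on geometries from B3LYP-D3(BJ)/def2-SVP in the gas phase and a barrier is counted from the separated molecules. The blind forecast that the barriers would rise in the order path 2, path 1, path 4 and path 3 stays open: the calculation does not settle it: in rising order of the barrier in electronic energy above the separated molecules at ωB97M-V/def2-TZVP//B3LYP-D3(BJ)/def2-SVP in the gas phase: path 2, -3.9 kcal/mol, and path 1, -3.6 kcal/mol, and path 4, -3.3 kcal/mol, and path 3, -3.2 kcal/mol, about the same.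

I take path 2 and path 1 next. They share their new bonds and differ as exo and endo. The barrier in electronic energy above the separated molecules at ωB97M-V/def2-TZVP//B3LYP-D3(BJ)/def2-SVP in the gas phase of path 1 and that of path 2 lie 0.3 kcal/mol apart, which counts as about the same. Path 2 and path 1 lie too close to name a winner. All four paths span a range of 0.7 kcal/mol between the lowest and the highest value of the barrier in electronic energy above the separated molecules at ωB97M-V/def2-TZVP//B3LYP-D3(BJ)/def2-SVP in the gas phase in the series.

Now I walk to the transition states. Each one holds a ring of five reacting atoms. I begin with the pair that joins C6 to C8. C5-C3 at the transition state of path 4, 2.47 Å, is shorter than C6-C8, 2.60 Å. C6-C8 at the transition state of path 3, 2.58 Å, is longer than C5-C3, 2.51 Å. Now the pair that joins C6 to C3. C6-C3 at the transition state of path 2, 2.49 Å, and C5-C8, 2.52 Å, are about the same. C6-C3 at the transition state of path 1, 2.52 Å, and C5-C8, 2.54 Å, are about the same.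

Next question: how far have the new bonds come? The bond orders are of Wiberg's kind, in the IAO basis, at B3LYP-D3(BJ)/def2-SVP. The two forming bonds have made 22% of their change in bond order on average at the transition state of path 4. The two forming bonds have made 18% of their change in bond order on average at the transition state of path 3. I note the other pair the same way. The two forming bonds have made 22% of their change in bond order on average at the transition state of path 2. The two forming bonds have made 19% of their change in bond order on average at the transition state of path 1.

Does either new bond stand in front of its partner? I go through the paths one at a time. C5-C3 and C6-C8 are about equally far along at the transition state of path 4, and C5-C3 and C6-C8 are about equally far along at the transition state of path 3. C5-C8 and C6-C3 are about equally far along at the transition state of path 2, and C5-C8 and C6-C3 are about equally far along at the transition state of path 1. I put a number on that as well. In rising order of the synchronicity at the transition state: path 3, 0.93, and path 4, 0.93, about the same; path 2, 0.99, and path 1, 1.00, about the same.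

Where on the path do these saddle points sit? The transition state is early in all four paths.

That leaves the products, each a ring of five atoms as drawn. The product of path 4 is `C[C@@H]1CN(C)[C@@H](C)[C@H]1CC#N`, with a reaction energy of -78.3 kcal/mol in electronic energy between the separate, relaxed molecules of the two sides at ωB97M-V/def2-TZVP//B3LYP-D3(BJ)/def2-SVP in the gas phase on path 4. The product of path 3 is `C[C@@H]1CN(C)[C@H](C)[C@H]1CC#N`, with a reaction energy of -78.8 kcal/mol in electronic energy between the separate, relaxed molecules of the two sides at ωB97M-V/def2-TZVP//B3LYP-D3(BJ)/def2-SVP in the gas phase on path 3. The product of path 2 is `C[C@H]1[C@H](CC#N)CN(C)[C@@H]1C`, with a reaction energy of -79.5 kcal/mol in electronic energy between the separate, relaxed molecules of the two sides at ωB97M-V/def2-TZVP//B3LYP-D3(BJ)/def2-SVP in the gas phase on path 2. The product of path 1 is `C[C@@H]1[C@@H](CC#N)CN(C)[C@@H]1C`, with a reaction energy of -76.2 kcal/mol in electronic energy between the separate, relaxed molecules of the two sides at ωB97M-V/def2-TZVP//B3LYP-D3(BJ)/def2-SVP in the gas phase on path 1.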